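How do I read these two additions off their drawings, atom by atom, before any number comes in?

Start with both on the page: the first reaction is `C[C:7](O)=[O:4].C[CH:2]=[O:5]>>C[CH:2]1[O:5][C:7](C)(O)[O:4]1`, and the second reaction is `CC(C)(C)C(=O)[N:11]=[O:6].[OH2:12]>>CC(C)(C)C(=O)[N:11]([OH:6])[OH:12]`. Take them one at a time and follow the labels.

Two molecules go into the first reaction. One is acetic acid, `C[C:7](O)=[O:4]`: a methyl group on the carboxyl carbon C7, which also bears a hydroxyl group and a double bond to the oxygen O4. The other is acetaldehyde, `C[CH:2]=[O:5]`: a methyl group on the carbonyl carbon C2, which carries one hydrogen and a double bond to the oxygen O5. Each partner brings one carbon-oxygen double bond, and the two are joined head to tail. The oxygen of the aldehyde goes to the carbon of the acid, and the oxygen of the acid goes to the carbon of the aldehyde. In labels, C7-O5 forms and O4-C2 forms. C7-O4 drops to a single bond, and C2-O5 drops to a single bond. At the saddle point the reacting atoms form a ring of four atoms: C7, O4, C2 and O5. The product, `C[CH:2]1[O:5][C:7](C)(O)[O:4]1`, keeps them joined. Its ring has four members, two carbons and two oxygens in alternation. C7 now has four single bonds: to its methyl group, to its hydroxyl group, to O4 and to O5. C2 keeps its methyl group and its hydrogen and is bonded to both ring oxygens. Every hydrogen stays on the atom where it began: six on the two methyl carbons, one on C2, one on the hydroxyl oxygen.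

Each barrier is counted from the separated molecules; all stand at ωB97M-V/def2-TZVP on geometries from B3LYP-D3(BJ)/def2-SVP in the gas phase. Zero-point and thermal terms come from a frequency calculation at B3LYP-D3(BJ)/def2-SVP, at 298.15 K. The barrier of the first reaction, kind by kind, in kcal/mol: 40.4 (electronic energy), 42.0 (with zero-point energy), 40.9 (enthalpy), 54.8 (free energy, harmonic, 1 atm), 52.8 (free energy, low modes after Grimme, 1 M).

The second reaction also takes in two molecules. The acyl nitroso compound `CC(C)(C)C(=O)[N:11]=[O:6]` has a tert-butyl group on a carbonyl carbon. That carbon is bonded to the nitrogen N11, and N11 has a double bond to the oxygen O6. The partner is water, `[OH2:12]`, whose oxygen O12 carries H12 and one further hydrogen. Water adds across the nitrogen-oxygen double bond. N11-O12 forms and O6-H12 forms. O12-H12 breaks, and N11-O6 drops to a single bond. At the saddle point the reacting atoms again form a ring of four atoms: N11, O6, H12 and O12. The product, `CC(C)(C)C(=O)[N:11]([OH:6])[OH:12]`, is an open chain. N11 holds the acyl group and two hydroxyl groups. One hydroxyl group is made of O6 and H12; the other is made of O12 and the hydrogen that water kept. The tert-butyl group and the carbonyl group beside it stand unchanged on both sides of the arrow.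

For the second reaction, in kcal/mol: 40.3 in electronic energy, 41.2 with zero-point energy, 39.2 as an enthalpy, 52.2 as a free energy (harmonic, 1 atm), 50.0 as a free energy (low modes after Grimme, 1 M). From 1 atm to 1 M both free-energy barriers fall by 1.9 kcal/mol at 298.15 K (RT ln 24.46): in each reaction two molecules become one saddle point. The low modes' treatment after Grimme moves the first reaction's barrier by -0.1 and the second's by -0.3 kcal/mol in the last step, apart from the standard state.

Now put the drawings next to each other. In each reaction two new bonds are made, and in each a double bond to oxygen ends up single. In the addition of acetaldehyde to acetic acid both partners give up a double bond, all four reacting atoms are carbon or oxygen, and a ring remains at the end. In the addition of water, one partner has the double bond and the other gives up a single bond. A nitrogen is among the reacting atoms, a hydrogen changes its oxygen, and the end is a chain with two new hydroxyl groups. The spectator groups differ too: two methyl groups and a hydroxyl group in one case, a tert-butyl group and a carbonyl group in the other.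

Read off the drawings side by side, in the second reaction a hydrogen is among the atoms whose bonds form or break, in the first reaction none is; both start from two molecules and end as one. For the ring closure and the addition of water, the two barriers, within 1.0 kcal/mol of each other in electronic energy, lie 2.8 kcal/mol apart in free energy (low modes after Grimme, 1 M), the first reaction's the higher. Among ring closures of its kind, the first reaction's zero-point step, +1.6 kcal/mol, lies between the first and the last tenth of the 346 reactions from two molecules with no hydrogen among the atoms whose bonds form or break, whose changing bonds close a ring of four: median +1.3, first and last tenth +0.5 and +2.3 kcal/mol. With H12 passing from O12 to O6, the second reaction's zero-point step, +0.9 kcal/mol, lies between the first and the last tenth of the 241 reactions from two molecules, where a hydrogen goes from oxygen to oxygen: median +0.1, first and last tenth -1.2 and +1.2 kcal/mol. Set next to each other, adding zero-point energy moves the second reaction's barrier by +0.9 and the first reaction's by +1.6 kcal/mol: the second reaction's step is the lower by 0.7 kcal/mol. Counting the bonds to hydrogen off the drawings gives eight for acetic acid with acetaldehyde and eleven for the acyl nitroso compound with water; in the calculation the first reaction has eight modes above 2,500 cm-1 in the two separate molecules and eight at the saddle point; the second has eleven and ten; in both the first count equals the number of bonds to hydrogen atoms. O12-H12 is the bond to hydrogen that breaks in the second reaction, and of the two zero-point steps the modes above 2,500 cm-1 give +0.2 in the first reaction and -6.2 kcal/mol in the second, 6.4 kcal/mol apart, the lower in the second reaction; all other modes together give +1.4 in the first and +7.1 kcal/mol in the second. Looking beyond the pair at hand, the zero-point step is the lower where a hydrogen is among the atoms whose bonds form or break, as in 72 of 100 pairs of this kind.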